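Question: what does the fragmentation `N[C:9](O)([OH:1])[CH:5](O)[CH2:7][CH3:8]>>N[C:9](O)=[O:1].O[CH:5]=[CH2:7].[CH4:8]` look like at its saddle point, how high is its barrier, and how does a blind forecast compare with the calculation?

The forecaster thought of a retro-ene-like fragmentation in one transition state. It reasoned that the motion would be extensive, since several bonds reorganise at once in a cycle of six atoms with poor overlap. The forecaster argued that the amino group and the remaining oxygen on C9 would stabilise the developing carbonyl, so that the cleavage at C9 should be the easiest part. The bond between C9 and C5 was therefore expected to be well stretched at the transition state. The forecaster judged the departure of the methyl group with capture of the hydrogen to be the hardest part, since in the forecaster's view a methyl group could not stabilise the charge or radical character it would carry. The new bond from C8 to H1 was expected to be incomplete and considerably longer than in methane. From an advanced carbon-carbon cleavage and an unfinished hydrogen transfer the forecaster concluded that the transition state should be central. The forecaster reasoned that a saturated methyl carbon taking a hydrogen from an oxygen through such a cycle should cost a very high barrier.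

Now the structures as drawn. The reactant `[CH3:8][CH2:7][CH:5](O)[C:9](N)(O)[OH:1]` carries on C9 an amino group, two hydroxyl groups and the carbon C5. One of these hydroxyl groups is O1 with H1. C5 bears a hydroxyl group and the ethyl chain made of C7 and C8. On the product side stand three molecules: `N[C:9](=[O:1])O`, `[CH2:7]=[CH:5]O` and `[CH4:8]`. C8-H1 forms. O1-H1 breaks, C9-C5 breaks, and C7-C8 breaks. C9-O1 rises to a double bond, and C5-C7 rises to a double bond. The six reacting atoms H1, O1, C9, C5, C7 and C8 form a ring at the transition state.

For the geometry of that ring the calculation gives C8-H1 at 1.23 Å and O1-H1 at 1.44 Å and C9-C5 at 1.72 Å and C7-C8 at 2.32 Å at the transition state. On the lengths within the carbon chain: C9-C5 at the transition state, 1.72 Å, is shorter than C7-C8, 2.32 Å. A word on definitions: charges are IAO charges and bond orders are Wiberg bond orders in the IAO basis, at B3LYP-D3(BJ)/def2-SVP on the data set's geometries. On how far each bond has changed: C8-H1 has made 63% of its change in bond order at the transition state, and O1-H1 has made 69% of its change in bond order. Within the carbon chain: C9-C5 has made 27% of its change in bond order, and C7-C8 has made 69% of its change in bond order. The calculation gives a bond order of 1.26 for C9-O1 and a bond order of 1.26 for C5-C7. For the ring as a whole, on average the four forming and breaking bonds stand at 57% of their change in bond order, and the calculation finds a synchronicity of 0.83 at the transition state. The methyl carbon carries a charge of -0.54 e on C8 at the transition state, and the hydrogen next to it a charge of 0.22 e on H1.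

The next question is the height of the saddle point. On conventions: energies are given in electronic energy at B3LYP-D3/TZVP in the gas phase, unless something else is named, and a barrier is counted from the reactant as the data set optimised it on its own. The saddle point and the energies, at B3LYP-D3/TZVP, come from the RGD1 data set, which assigned the saddle point to this reaction with a trained classifier and reports no path followed from it at a DFT level; ours, on the data set's geometries, are the bond orders and charges, at B3LYP-D3(BJ)/def2-SVP. The calculation gives a barrier in electronic energy at B3LYP-D3/TZVP in the gas phase (above the reactant as the data set optimised it on its own) that comes to 85.9 kcal/mol. Between the two sides it gives a 12.1 kcal/mol reaction energy in electronic energy at B3LYP-D3/TZVP in the gas phase (between the molecules of the two sides, each as the data set optimised it on its own). For the back reaction it gives a 73.9 kcal/mol reverse barrier in electronic energy at B3LYP-D3/TZVP in the gas phase (above the separate products, each as the data set optimised it on its own).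

Then the verdicts, item by item. On the position of the saddle point: the blind forecast that the transition state would be central holds: the saddle point is central. On the new bond to hydrogen: the blind forecast of 1.50 Å for C8-H1 at the transition state was 0.27 Å too long. On the bond at C9: the forecast of 2.15 Å for C9-C5 was 0.43 Å too long. On the barrier: the blind forecast of 78.0 kcal/mol for the barrier in electronic energy at B3LYP-D3/TZVP in the gas phase (above the reactant as the data set optimised it on its own) was 7.9 kcal/mol too low.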